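Read from the structures as drawn, the step is `[C@H]1(O[CH:7]C(=O)O)CCCC(=C1)C(O)=O.[CH2:3]=[CH:8]C(OC)=O>>O=C([C@@H:7](O[C@@H]1C=C(CCC1)C(=O)O)[CH2:3][CH:8]C(OC)=O)O`. C7 is a radical carbon that carries a carboxylic acid group, an ether oxygen and one hydrogen. That oxygen joins a six-membered ring, which bears an alkene and a second carboxylic acid group. In the methyl acrylate, C3 is the methylene carbon of the alkene, with hydrogens as its only substituents, and its neighbour C8 bears the methyl ester group. What happens here is an attack of a carbon radical on an alkene bearing an acceptor group.

The drawn change is compact: the new bond C7-C3 forms, and C3-C8 turns into a single bond. In the product, C8 is the radical carbon, with the ester group on it, and C7 is a stereocentre as drawn. Three questions stay open. How far apart are C7 and C3 at the saddle point? How long is the alkene bond in that structure? What energy does the step demand, and where does it finish?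

The calculation places C7-C3 at 2.16 Å in the transition state, beside C7-C3 of length 1.56 Å at the end of the path. For the alkene bond, the optimised structures have C3-C8 measuring 1.32 Å at the start of the path, C3-C8 at 1.37 Å at the transition state and C3-C8 at 1.48 Å at the product end of the path.

The energies remain. A neural network potential named OrbMol v2 gave both geometries and energies. On the energies, gas-phase free energy (low modes treated after Grimme, at 298 K and 1 atm) is meant, counted from the complex of the two partners. The addition of C7 to C3 has a barrier of 13.6 kcal/mol. The step as a whole comes with a reaction energy of -4.5 kcal/mol, from the first minimum to the last. The barrier is counted from one arrangement and conformer of the partners, and a lower one is not ruled out. The potential was fitted to ωB97M-V in def2-TZVPD. A hydrogen bond that is not drawn joins a hydroxyl hydrogen of the substrate to a carbonyl oxygen of the methyl acrylate at the start.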